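Groups around the reacting atoms, as drawn: `O(C[CH:4]=[CH2:2])c1c(-c2oc(cc2)-c2ccc(/C(N)=N/[H])cc2)ccc([c:7]1)/C(N)=N/[H]>>[CH2:2]1[c:7]2c(/C(=N/[H])N)ccc(-c3oc(cc3)-c3ccc(cc3)/C(=N/[H])N)c2OC[CH:4]1`. C7 carries the radical and sits on the aryl ring between the carbon bearing an amidine group and the carbon bearing the ether oxygen. That oxygen holds the allyl group, whose methylene is bonded to C4. C4 is double-bonded to C2, the terminal methylene. What happens here is an attack of an aryl radical on an allyl group that makes a six-membered ring. C2-C7 forms and C2-C4 becomes a single bond, which leaves the radical on C4 in the product.

What would one expect from the structures alone? The forecaster reasoned that the electron at C7 sat in a high-energy orbital with strong s character, so the radical should be very reactive. It expected a strongly exothermic addition and so an early transition state. The forecaster argued that the tether would have to bend for C2 to reach the radical orbital, and that this cost would raise the barrier above that of an intermolecular addition. With an early transition state the forming bond should be long, though the tether was thought to hold it a little tighter than in an intermolecular approach.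

Now the geometry. The alkene carbons show C2-C4 at 1.32 Å in the path's first minimum. The calculation shows C2-C7 at 2.33 Å in the transition structure and a C2-C4 distance of 1.34 Å in the transition structure. As for the forming bond, the guess of 2.30 Å for C2-C7 was 0.03 Å too short. The closed ring shows C2-C7 at 1.51 Å at the product end of the path and a C2-C4 distance of 1.49 Å at the end of the path.

On to the energies: the scale is gas-phase electronic energy, from the reactant-side minimum. Both geometries and energies rest on OrbMol v2 (a neural network potential). Closing this ring takes a barrier that comes to 8.4 kcal/mol. The blind guess of 8.0 kcal/mol for the barrier turned out 0.4 kcal/mol too low. For the energy balance of the step, the calculation gives a reaction energy that comes to -33.7 kcal/mol from the first minimum to the last. The path began from a single starting conformer. The potential aims to copy ωB97M-V/def2-TZVPD.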